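Bonds to make and break in `C/[CH:3]=[CH:1]/[CH2:9][SiH2:5]c1cc(F)cc(F)c1>>C[C@H:3]([CH:1]=[CH2:9])[SiH2:5]c1cc(F)cc(F)c1`: Si5-C3 forms, Si5-C9 breaks. The step drawn here, read from left to right, is a 1,3-silyl shift of an allylsilane.

Reading the reactant along its chain for my own reference: a methyl group sits on C3, C3 is double-bonded to C1, C1 is joined to the methylene carbon C9, and C9 carries Si5. C3 and C1 bear one hydrogen each, and C9 bears two. The double bond is drawn trans, with the methyl group on C3 and C9 on C1 on opposite sides of C1-C3. Si5 has four bonds: two to hydrogen, one to C9 and one to a benzene ring. That six-membered ring carries two fluorine atoms, each meta to the ring carbon bonded to silicon.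

Silicon's carbon partner changes from C9 to C3, the two ends of the three-carbon unit with C1 in the middle. Si5 keeps both of its hydrogens and the fluorinated ring. C1-C3 drops to a single bond, and C9-C1 rises to a double bond. The hydrogens on the carbons all stay where they are, and reactant and product are isomers.

New in the product: C3 now bears Si5 next to its methyl group, its hydrogen and C1, which makes it a stereocentre, drawn with a defined configuration. C1 and C9 make up a terminal vinyl group, with C9 as its methylene end.

Geometries from B3LYP-D3(BJ)/def2-SVP; on them electronic energies in the gas phase, barriers from the reactant at its lowest located minimum. At M06-2X/def2-TZVP this step's barrier is 44.4 kcal/mol, at ωB97M-V/def2-TZVP 45.7 kcal/mol: a move by +1.3 kcal/mol. For that change the class's median is +1.5 kcal/mol over 34 steps computed alike; eight of ten lie between +1.1 kcal/mol and +1.9 kcal/mol; this step lies inside that span. Add the class's median to a barrier at M06-2X/def2-TZVP: in eight of ten or more of these steps the sum lay within 0.4 kcal/mol of the barrier at ωB97M-V/def2-TZVP; on a next step of the class allow for as much. Held against this step: the sum, 45.9 kcal/mol, lies 0.2 kcal/mol from the barrier at ωB97M-V/def2-TZVP, 45.7 kcal/mol: inside the allowance.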